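`CC(=O)O[C@@H:1]1[C:5](=O)[CH:9]=[C:7]1c1ccccc1`

A: Start with the groups as drawn. C1 carries the acetoxy group and one hydrogen, and it is bonded to C5 and to C7. C5 is the carbonyl carbon. C7 carries the phenyl group. C9 carries one hydrogen and links C5 to C7.

B: What kind of ring does that make?

A: The ring as drawn has four atoms, and it holds one carbon-carbon double bond beside its carbonyl group. Here is the whole reaction with its labels: `CC(=O)O[C@@H:1]1[C:5](=O)[CH:9]=[C:7]1c1ccccc1>>CC(=O)O/[CH:1]=[C:7](/c1ccccc1)[CH:9]=[C:5]=O`

B: Read the right-hand side for me. What is different there?

A: The acetoxy group stays on C1 and the phenyl group stays on C7. C5-C1 breaks, so the ring opens. C5-C9 rises to a double bond, and C5 keeps its oxygen. C7-C1 rises to a double bond, and C9-C7 drops to a single bond.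

B: Name the step.

A: The step drawn here, read from left to right, is an electrocyclic ring opening of a cyclobutenone to a vinylketene.

B: From the structures alone, what would one expect of it?

A: The forecaster reasoned that nothing moved from one atom to another, so bond breaking and the twist of the ring ends should run in a single stage. The substituents were expected to decide the height. The phenyl group on C7 should lower the barrier slightly. The forecaster thought the acetoxy group on C1 would turn inward toward the chain on C9. That turn would press its lone pairs against the filled pi system there and should raise the barrier. The height should then lie somewhat above that of an unsubstituted ring.

B: And where on the path would the transition state sit?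

A: The forecaster argued that bond breaking and the shift of the pi electrons should run in step. It concluded that the transition state should lie roughly midway.

B: Then let us follow the path. What do we watch?

A: The bond that breaks, C5-C1, is the one to watch. For the numbers, energies are given in electronic energy at B3LYP-D3(BJ)/def2-SVP in the gas phase, unless something else is named, and a barrier is counted from the minimum at the reactant end of the path. For the bonds, bond orders are Wiberg bond orders in the IAO basis.

B: What stands at the first point we look at?

A: Take the distance across the breaking bond. At 6% of the stretch of the path in which the bonds change the electronic energy at B3LYP-D3(BJ)/def2-SVP in the gas phase is 15.8 kcal/mol above the minimum at the reactant end of the path, with C5-C1 at 1.68 Å (bond order 0.83).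

B: How high is the summit?

A: Crossing the transition state costs a 33.8 kcal/mol barrier in electronic energy above the minimum at the reactant end of the path at B3LYP-D3(BJ)/def2-SVP in the gas phase. Beside it stands a 37.0 kcal/mol barrier in electronic energy above the minimum at the reactant end of the path at ωB97M-V/def2-TZVP//B3LYP-D3(BJ)/def2-SVP in the gas phase. The blind forecast of 32.0 kcal/mol for the barrier in electronic energy above the minimum at the reactant end of the path at B3LYP-D3(BJ)/def2-SVP in the gas phase came out 1.8 kcal/mol too low, which counts as a hit.

B: Where on the stretch does the summit lie?

A: The transition state lies at 56% of the stretch of the path in which the bonds change. For the breaking bond, C5-C1 is half changed at 49% of that stretch. On its position, the blind forecast that the transition state would be central holds: judged by how far the bond changes have come, the transition state is central.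

B: And the shape of the whole path?

A: The forecast that the path would run in one stage holds: the path runs in one stage.

B: What does the breaking bond look like at the last point on the stretch?

A: At 99% of the stretch of the path in which the bonds change the electronic energy at B3LYP-D3(BJ)/def2-SVP in the gas phase is 21.6 kcal/mol above the minimum at the reactant end of the path, with C5-C1 at 2.49 Å (bond order 0.10). The point at 99% of that stretch is not the path's end: its energy stands 23.6 kcal/mol above the minimum at the product end of the path. For the whole step, the calculation gives a -2.0 kcal/mol reaction energy in electronic energy between the minima at the two ends of the path at B3LYP-D3(BJ)/def2-SVP in the gas phase.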